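`CS/[CH:4]=[CH:9]/[C:5](C)=[CH2:7].C[C:3]#[C:6]C#N>>CS[C@H:4]1[CH:9]=[C:5](C)[CH2:7][C:3](C)=[C:6]1C#N`

`C[C:5](=[CH2:7])/[CH:9]=[CH:4]/Cl.C[C:3]#[C:6]C#N>>C[C:5]1=[CH:9][C@H:4](Cl)[C:6](C#N)=[C:3](C)[CH2:7]1`

Each of the two reactions drawn here, read from left to right, is a Diels-Alder reaction with an alkyne as the dienophile.

Both reactions share one alkyne and one diene skeleton. The alkyne has its triple bond between C3 and C6, with a methyl group on C3 and a cyano group on C6. The diene is a chain of four carbons in the order C7, C5, C9, C4, with one double bond between C7 and C5, another between C9 and C4, and a methyl group on C5. In the methylthio member and the chloro member alike, C7-C3 forms and C4-C6 forms; no bond breaks as drawn. C7-C5 drops to a single bond, C9-C4 drops to a single bond, C5-C9 rises to a double bond, and C3-C6 drops to a double bond. The one group that is changed stands on C4: a methylthio group in the methylthio member, a chlorine atom in the chloro member. C4 is one end of the new bond C4-C6, so the group sits directly on a bond-forming atom. Each product is a ring of six carbons, C4, C9, C5, C7, C3 and C6, with double bonds between C5 and C9 and between C3 and C6. C7 is now a methylene carbon, and C4 carries one hydrogen and the changed group.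

Two barriers that lie 1.0 kcal/mol or less apart count as too close to call; the barriers are given in electronic energy, in the gas phase; no structure is optimised anew for either level: the geometries are those of B3LYP-D3(BJ)/def2-SVP; either member's barrier starts from the separated molecules.

The barriers at M06-2X/def2-TZVP are 20.1 kcal/mol for the methylthio member and 23.9 kcal/mol for the chloro member; the gap is 3.8 kcal/mol, and the lower barrier is the methylthio member's.

The methylthio member's barrier stands at 20.8 kcal/mol and the chloro member's at 24.1 kcal/mol at ωB97M-V/def2-TZVP, a gap of 3.3 kcal/mol with the methylthio member as the lower.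

Going from M06-2X/def2-TZVP to ωB97M-V/def2-TZVP, the barrier of the methylthio member moves by +0.7 kcal/mol, that of the chloro member by +0.2 kcal/mol; the gap between the two, counted as the chloro member's barrier less the methylthio member's, changes from +3.8 kcal/mol to +3.3 kcal/mol, by 0.5 kcal/mol.

Over 248 counted pairs, made of 278 reactions of this class, the sizes of the moves have these medians: 0.4 kcal/mol for a barrier, 0.2 kcal/mol for a gap; for eight of ten gaps the move is 0.4 kcal/mol or less; where the gap is called at M06-2X/def2-TZVP, in 150 pairs, the order holds at ωB97M-V/def2-TZVP in 142, turns in none and is too close to call in 8; this pair is one of those counted.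

If a further pair of this class is in question, what the gap is at M06-2X/def2-TZVP serves as the estimate at ωB97M-V/def2-TZVP, and eight of ten stay within 0.4 kcal/mol of that; against a gap's 0.2 kcal/mol, a barrier's own median move is 0.4 kcal/mol: twice as much or more; how true either level is lies outside these numbers.

For this pair the gap's move is 0.5 kcal/mol: beyond the 0.4 kcal/mol that covers eight cases of ten; the methylthio member has the lower barrier at M06-2X/def2-TZVP and at ωB97M-V/def2-TZVP alike: the order holds.

How often such an estimate holds was counted on some computed cases of the class; for further cases it may hold less often.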